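`[SH-:8].C[S+:4](C)[CH3:3]`

On seeing the two ions side by side, the forecaster thought of a backside substitution at a methyl carbon. It reasoned that the sulfur anion would approach C3 from the side opposite S4. The forecaster pictured the three hydrogens on C3 as no obstacle to that approach. It argued that a soft sulfur anion should suit a soft carbon, and that a neutral sulfide leaving a positive sulfur should make the step easy. The forecaster assumed that the pairing of cation and anion in the complex would cost something on the way up, but it concluded that the climb should still be an easy one. It reasoned that two ions becoming two neutral molecules should release free energy, so the transition state was expected to be early. The forecaster inferred that the bond to the leaving sulfur would be stretched only slightly there, and that the new bond to carbon would still be the longer of the two.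

Now let us go to the board and draw what we have. We write `[SH-:8].C[S+:4](C)[CH3:3]>>[SH:8][CH3:3].C[S:4]C` and name the players: partner A is `[SH-:8]`, which bears S8, and partner B is `C[S+:4](C)[CH3:3]`, which bears C3 and S4. From the drawing alone, S8-C3 forms and C3-S4 breaks, and the charges of the two ions cancel in the products `CS` and `CSC`.

We start with the geometry. As for the course of the reaction, the path runs in one stage. At the saddle point the three heavy atoms show an angle S8-C3-S4 of 179° at the transition state. For the new bond the optimised structure has an S8-C3 distance of 2.53 Å at the transition state, on its way to an S8-C3 distance of 1.83 Å at the product end of the path. The blind forecast of 2.50 Å for S8-C3 at the transition state is 0.03 Å shorter than the calculated value and counts as a hit. We turn to the bond to the leaving sulfur, which starts from a C3-S4 distance of 1.81 Å at the reactant end of the path. At the top of the path we find a C3-S4 distance of 2.29 Å at the transition state. On this second distance, the forecast of 2.20 Å for C3-S4 is 0.09 Å shorter than the calculated value and counts as a hit.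

Next we ask what it costs to get there, and for that we fix our conventions: barriers are counted from the complex of the two partners; the geometries were optimised in that medium too; unless something else is named they are given in free energy (harmonic, 1 atm), in a conductor-like polarizable continuum model of acetonitrile, at ωB97M-V/def2-TZVP//B3LYP-D3(BJ)/ma-def2-SVP (with p functions on hydrogen). Across the functionals we tried, the barrier in free energy (harmonic, 1 atm) above the complex of the two partners in a conductor-like polarizable continuum model of acetonitrile, always with the saddle point and the minima on both sides as optimised at B3LYP-D3(BJ)/ma-def2-SVP (with p functions on hydrogen), comes to 16.5 kcal/mol at B3LYP-D3(BJ)/ma-def2-SVP (with p functions on hydrogen), 16.6 kcal/mol at B3LYP-D3(BJ)/def2-TZVP, 21.0 kcal/mol at M06-2X/def2-TZVP, 19.5 kcal/mol at PBE0-D3(BJ)/def2-TZVP and 22.4 kcal/mol at ωB97M-V/def2-TZVP. With that last figure on the board, the blind forecast of 12.0 kcal/mol for the barrier in free energy (harmonic, 1 atm) above the complex of the two partners at ωB97M-V/def2-TZVP//B3LYP-D3(BJ)/ma-def2-SVP (with p functions on hydrogen) in a conductor-like polarizable continuum model of acetonitrile lies 10.4 kcal/mol under the calculated value. For the whole step the calculation returns a reaction energy in free energy (harmonic, 1 atm) between the minima at the two ends of the path at ωB97M-V/def2-TZVP//B3LYP-D3(BJ)/ma-def2-SVP (with p functions on hydrogen) in a conductor-like polarizable continuum model of acetonitrile that comes to -19.8 kcal/mol.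

What remains is how far along the saddle point sits. One definition before we read anything: by bond order is meant the Wiberg bond order in the IAO basis, by charge the IAO charge, at B3LYP-D3(BJ)/ma-def2-SVP (with p functions on hydrogen). In these terms we have S8-C3 with a bond order of 0.43 at the transition state and C3-S4 with a bond order of 0.51. Counted as progress, S8-C3 has made 42% of its change in bond order, and C3-S4 has made 49% of its change in bond order. In the mean, the two forming and breaking bonds have made 45% of their change in bond order on average. Electron density has moved as well: partner A has given up 0.36 e of charge at the transition state. Regarding the place of the saddle point on the path, the blind forecast that the transition state would be early does not hold: the transition state is central.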